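Let us put the drawn reaction on the board and read it slowly: `O=C(N[C@H]1CC[C@H](CC[N:8]2CCc3ccccc3C2)CC1)OC(C)C.c1cc(F)ccc1[CH2:6][Br:1]>>CC(C)OC(=O)N[C@H]1CC[C@H](CC[N@@+:8]2([CH2:6]c3ccc(F)cc3)CCc3ccccc3C2)CC1.[Br-:1]`. We begin with the neighbours of the reacting atoms. In the substrate, N8 carries three carbons and no hydrogen. Two of those carbons belong to the ring fused onto a benzene ring. The third begins a two-carbon chain out to a cyclohexane ring, which also bears an isopropyl carbamate. In the fluorobenzyl bromide, C6 is a methylene carbon between Br1 and a benzene ring with fluorine para to it, and two hydrogens complete it.

Which bonds change? N8-C6 forms and C6-Br1 breaks. On the right, N8 is a positively charged nitrogen with four carbons, and bromide stands apart as an anion. In kind, the step is an SN2 attack on an alkyl halide by a tertiary amine.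

What do the two bonds look like at the transition state? In the reactant we read C6-Br1 measuring 1.96 Å at the path's start. The optimised saddle point has 2.01 Å for N8-C6 and 2.59 Å for C6-Br1 at the saddle point. In the product we find an N8-C6 length of 1.53 Å at the path's end.

How much bond does each contact carry at the transition state? One definition goes on the board here: Wiberg bond orders and charges were taken from GFN2-xTB. The saddle point carries N8-C6 with a bond order of 0.36 at the saddle and C6-Br1 with a bond order of 0.44.

Which partner supplies the electrons? In the calculation, the substrate has given up charge at the saddle point, and the fluorobenzyl bromide has taken up charge at the transition state.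

Now we turn to the height, and one convention comes before it: numbers mean gas-phase free energy (298 K, 1 atm, low modes after Grimme), measured from the partners' complex, save where noted. The origin of energies and coordinates is OrbMol v2 (a neural network potential). How high is the climb for our two partners? The calculation gives this step a 27.4 kcal/mol barrier. The path was traced from a single starting conformer. The potential was fitted to ωB97M-V/def2-TZVPD.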